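At the reactant end of the path stand two separate molecules, an open chain of three nitrogen atoms and a terminal alkyne. The reaction as drawn is `C/[N:4]=[N+:1](\C)[N-:3]C(=O)C(F)F.CS[C:2]#[CH:7]>>CS[C:2]1=[CH:7][N:3](C(=O)C(F)F)[N:1](C)[N:4]1C`. As drawn, from left to right, this step is a 1,3-dipolar cycloaddition of an azimine to an alkyne.

In the azimine, N1 stands in the middle of the chain, carries a methyl group and bears the formal positive charge. N4, at one end, carries a second methyl group and is joined to N1 by a double bond. N3, at the other end, bears the formal negative charge and carries the difluoroacetyl group through its carbonyl carbon. In the alkyne, C2 carries the methylthio group through sulfur, and C7 carries the one hydrogen.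

Two bonds form, N4-C2 and N3-C7. The product as drawn holds a five-membered ring of three nitrogen atoms and two carbon atoms, and neither formal charge remains in it. Around that ring run C2, C7, N3, N1 and N4. N4-N1 drops to a single bond. C2-C7 is drawn triple on the left and double on the right, and N1-N3 is drawn single on both sides. The methyl groups stay on N1 and N4, the difluoroacetyl group on N3, the methylthio group on C2 and the hydrogen on C7.

Throughout, energies are given in electronic energy at B3LYP-D3(BJ)/def2-SVP in the gas phase, unless something else is named, and a barrier is counted from the complex of the two partners. Likewise, the bond orders are of Wiberg's kind, in the IAO basis and the charges are IAO charges.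

On the climb, the pairs to look at are N4 with C2 and N3 with C7: 24% into the stretch of the path in which the bonds change, the electronic energy at B3LYP-D3(BJ)/def2-SVP in the gas phase stands at 13.2 kcal/mol above the complex of the two partners; N4-C2 is 2.37 Å long (bond order 0.17), N3-C7 is 2.28 Å long (0.17). Where on the path does the transition state lie? The transition state comes at 40% of the stretch of the path in which the bonds change. How high is the barrier? The calculation gives a barrier of 15.9 kcal/mol in electronic energy above the complex of the two partners at B3LYP-D3(BJ)/def2-SVP in the gas phase. Beside it stands a barrier of 20.0 kcal/mol in electronic energy above the complex of the two partners at ωB97M-V/def2-TZVP//B3LYP-D3(BJ)/def2-SVP in the gas phase. How far have the two forming bonds come at the transition state, measured by bond order? The two forming bonds have made 32% of their change in bond order at the transition state, on average: by that measure (under 40% early, over 60% late) it is early; where it lies on the way, in per cent of the stretch, is another measure. The path has a single stage.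

Attention returns to N4-C2 and N3-C7: 96% into the stretch of the path in which the bonds change, the electronic energy at B3LYP-D3(BJ)/def2-SVP in the gas phase stands at 29.9 kcal/mol below the complex of the two partners; N4-C2 is 1.49 Å long (bond order 1.02), N3-C7 is 1.51 Å long (0.94). At 96% of that stretch the path is not yet at its end: the energy there lies 19.5 kcal/mol above the minimum at the product end of the path. The step has a -49.4 kcal/mol reaction energy in electronic energy between the minima at the two ends of the path at B3LYP-D3(BJ)/def2-SVP in the gas phase.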